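Start at the reactant end of the path, and take nothing on trust but the drawing: `c1csc([C:3]#[N+:9][O-:5])c1.C/[CH:7]=[CH:8]\C=O>>C[C@H:7]1[C:3](c2cccs2)=[N:9][O:5][C@H:8]1C=O`. The step drawn here, read from left to right, is a 1,3-dipolar cycloaddition of a nitrile oxide to an alkene.

In `c1csc([C:3]#[N+:9][O-:5])c1` the carbon C3 carries the thiophene ring and is triply bonded to N9, and N9, with a formal positive charge, is bonded to O5, with a formal negative charge. In `C/[CH:7]=[CH:8]\C=O` a double bond joins C7 and C8; C7 carries the methyl group and C8 the aldehyde group. Two bonds form: C3-C7 and O5-C8. They close a ring of five atoms in `C[C@H:7]1[C:3](c2cccs2)=[N:9][O:5][C@H:8]1C=O`: C3, N9, O5, C8 and C7. C7-C8 drops to a single bond there, and C3-N9 is drawn double in that ring. The drawing stops at that. Three things stay open: where the transition state lies, how high the barrier is, and in what order the two new bonds change.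

First the terms of every number. Unless the sentence names something else, read every energy as electronic energy at B3LYP-D3(BJ)/def2-SVP in the gas phase and every barrier as measured from the complex of the two partners. The bond orders are of Wiberg's kind, in the IAO basis and the charges are IAO charges.

Where on the path does the transition state lie? The transition state is reached at 33% of the stretch of the path in which the bonds change. What do the two forming bonds, C3-C7 and O5-C8, look like at that place? 33% into the stretch of the path in which the bonds change, the electronic energy at B3LYP-D3(BJ)/def2-SVP in the gas phase stands at 15.8 kcal/mol above the complex of the two partners; C3-C7 is 2.12 Å long (bond order 0.35), O5-C8 is 2.35 Å long (0.20). In the calculation this transition state is s-cis: the oxygen of the carbonyl group on C8 lies on the same side of its bond to C8 as the double bond C7-C8.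

How high, then, is the barrier? It comes out as a barrier of 15.8 kcal/mol above the complex of the two partners, in electronic energy at B3LYP-D3(BJ)/def2-SVP in the gas phase. Beside it stands a barrier of 18.4 kcal/mol above the complex of the two partners, in electronic energy at ωB97M-V/def2-TZVP//B3LYP-D3(BJ)/def2-SVP in the gas phase.

How far have the bond changes come at that saddle point? Judged by how far the bond changes have come at the transition state, 28% on average (under 40% early, over 60% late), the transition state is early; the per cent of the stretch says where it lies on the way, which is another measure.

The path has a single stage. Do the two new bonds change together, or one after the other? Along the path O5-C8 lags behind C3-C7. At what points do they reach the midpoint of their change? C3-C7 is half changed at 42% of the stretch of the path in which the bonds change, and O5-C8 is half changed at 60% of that stretch.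

And past the saddle point, what do C3-C7 and O5-C8 show? 73% into the stretch of the path in which the bonds change, the electronic energy at B3LYP-D3(BJ)/def2-SVP in the gas phase stands at 2.7 kcal/mol below the complex of the two partners; C3-C7 is 1.63 Å long (bond order 0.87), O5-C8 is 1.95 Å long (0.60). Even so, the path goes on beyond the point at 73% of that stretch: the energy there is still 26.3 kcal/mol above the minimum at the product end of the path. The calculation gives a reaction energy of -29.0 kcal/mol between the minima at the two ends of the path, in electronic energy at B3LYP-D3(BJ)/def2-SVP in the gas phase. With the geometries unchanged, a better level, ωB97M-V/def2-TZVP, gives this step a reaction energy of -40.4 kcal/mol.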